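`C1CCN(CCCOc2nc3c(s2)CCC[C:1]3=[O:5])CC1.[MnH:4]<-1<-2(<-[C-]#[O+])(<-[C-]#[O+])<-[P:7](C)(CC[NH:8]1CC[P:3]2(C)C)C`

This case opens with the groups next to the manganese atom Mn4, shown here with the ketone partner and the products of the step: `C1CCN(CCCOc2nc3c(s2)CCC[C:1]3=[O:5])CC1.[MnH:4]<-1<-2(<-[C-]#[O+])(<-[C-]#[O+])<-[P:7](C)(CC[NH:8]1CC[P:3]2(C)C)C>>[Mn+:4]<-1<-2(<-[C-]#[O+])(<-[P:3](CC[NH:8]2CC[P:7]1(C)C)(C)C)<-[C-]#[O+].C1CCN(CCCOc2nc3c(s2)CCC[C@H:1]3[O-:5])CC1`. OrbMol v2 (a neural network potential) produced both geometries and energies. At the start Mn4 carries two carbon monoxide ligands and an amine pincer with two dimethylphosphino arms. Carbon chains tie N8 to the phosphorus atoms P3 and P7, N8 carries H8, and H4 sits on Mn4 as a hydride. The partner is a ketone in which C1 bears O5 within a carbocycle fused to an aromatic ring holding sulfur and nitrogen, and an alkoxy chain on that aromatic ring ends in a saturated nitrogen ring. In kind, the step is a hydride transfer from manganese to a carbonyl carbon, which gives an ion pair. By the drawing, C1-H4 forms while Mn4-H4 breaks. The two molecules form one complex at the start.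

The forecaster was given the structures, the type of step, the method and a remark on the start, and no number. The forecaster judged the metal electron-rich, with the phosphino arms and the central amine pushing density onto it while the carbon monoxide ligands competed for it. It reasoned that the ligand opposite H4 loosened that hydride and that the small methyl groups on phosphorus left the approach open. It expected C1 to be a less eager acceptor than a simple ketone, as the electron-rich aromatic ring and its alkoxy substituent fed density into it. The forecaster took charge separation in the gas phase as the main issue, with nothing around the ions to stabilise them, and it reasoned that H8 offered the one rescue by hydrogen-bonding to O5 as charge built there, holding the pair together in a bifunctional, outer-sphere arrangement. It also judged the vacant site on the cationic metal poorly stabilised until the alkoxide attached, an event beyond this step. It therefore expected a moderately uphill step with a saddle point only a little above the product. It reasoned that this saddle point was product-like, with C1-H4 already short yet still well stretched and Mn4-H4 drawn out from its starting length.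

OrbMol v2 imitates ωB97M-V/def2-TZVPD; a small network taught at this level on like steps corrected its electronic energies. The complex was taken as a singlet at all three points. Counting starts at the starting form, in gas-phase electronic energy. The step passes through a saddle point 7.5 kcal/mol above the start. Only one starting conformer and arrangement of the partners was followed. The step ends 6.2 kcal/mol above its start, leaving a return barrier of 1.3 kcal/mol. One barrier of the step, forward or back, lies near the error of the method. The electronic energies hold no zero-point energy, and a hydrogen moves in this step.

The geometry of the saddle point begins with the moving hydride. At the saddle point C1-H4 reads 1.57 Å, and at the saddle point Mn4-H4 is 1.69 Å. At the transition state the angle Mn4-H4-C1 comes to 144°. The atoms around the amine proton come next. At the saddle point O5···H8 comes to 2.19 Å, and N8-H8 reads 1.03 Å at the transition state. O5-C1 measures 1.25 Å at the transition state. At the transition state Mn4-P7 comes to 2.28 Å, and at the transition state Mn4-P3 stands at 2.24 Å. No bond lengths are given for the start and the end, as too few were checked. At the end H8 is still on N8 and holds O5, and the two ions lie together as a pair. Though it is not drawn, at the end H4 is still held by Mn4 as well.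

The forecast can now be set against these results. The guess for the barrier, 15.0 kcal/mol, was 7.5 kcal/mol too high. On end minus start the forecaster offered 9.0 kcal/mol, which is 2.8 kcal/mol too high. On C1-H4 at the transition state the forecaster named 1.55 Å, which is 0.02 Å too short, and for Mn4-H4 at the saddle the guess was 1.78 Å, 0.09 Å too long.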